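Groups first, as drawn in `C/[C:7]([O:1][C:6](N)=O)=[CH:3]\N>>C[C:7](=[O:1])[CH:3](N)[C:6](N)=O`: the double bond C7-C3 has a methyl group and O1 on C7, and an amino group and one hydrogen on C3, while O1 links C7 to C6, a carbonyl carbon that also bears an amino group.

A carbon-carbon bond forms, a carbon-oxygen bond breaks, a carbon-oxygen single bond becomes a double bond and a carbon-carbon double bond becomes a single bond: this pattern the step shares with the other members of its class, steps that start from one molecule, all from a public data set, all recomputed alike. For the class it counts which bonds change and which of them share an atom, nothing else in the molecule; no member has more than 10 non-hydrogen atoms.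

Reactant and product are isomers. C7 is the atom between O1 and C3, and it links both ends of the change. C6-O1 breaks and C6-C3 forms, which takes C6 from the oxygen to the neighbouring alkene carbon that carries the amino group. At the saddle point C6, O1, C7 and C3 are the ring of four reacting atoms. In the same step C7-O1 rises to a double bond and C7-C3 drops to a single bond. New in the product are a ketone carbonyl at C7, with the methyl group beside it, and an amide carbon C6 bound directly to C3, which now bears the amino group, one hydrogen, C7 and C6.

Geometries from B3LYP-D3(BJ)/def2-SVP; on them electronic energies in the gas phase, barriers from the minimum at the reactant end of the path. +1.3 kcal/mol: by so much this step's barrier moves from B3LYP-D3(BJ)/def2-SVP, 56.1 kcal/mol, to ωB97M-V/def2-TZVP, 57.4 kcal/mol. That move has a median of +1.4 kcal/mol in its class (82 steps computed alike) and runs from -0.2 kcal/mol to +2.8 kcal/mol in eight of ten: this step lies inside that span. The class's median move, +1.4 kcal/mol, is smaller than the allowance, so it is the allowance that counts; for a next step of this class computed alike, add the class's median to its barrier at B3LYP-D3(BJ)/def2-SVP and allow 1.6 kcal/mol either way for the barrier at ωB97M-V/def2-TZVP: eight of ten or more of the counted steps lay inside. With nothing added this step's barriers at B3LYP-D3(BJ)/def2-SVP and at ωB97M-V/def2-TZVP lie 1.3 kcal/mol apart; with the median added the sum reads 57.5 kcal/mol and misses by 0.1 kcal/mol: within the allowance. This step is itself among the 82 steps counted.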